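`N#Cc1ccc([S@:4](=O)[O:8][CH2:7][C:3]#[CH:2])cc1`

The bonds to be made and broken are C2-S4, which forms, and C7-O8, which breaks, in `N#Cc1ccc([S@:4](=O)[O:8][CH2:7][C:3]#[CH:2])cc1>>N#Cc1ccc([S:4](=O)([CH:2]=[C:3]=[CH2:7])=[O:8])cc1`.

The step drawn here, read from left to right, is a [2,3] rearrangement of a propargyl sulfinate to an allenyl sulfone.

What stands at the reacting atoms in the reactant? S4 carries one oxo oxygen, O8, and a benzene ring with a cyano group para to sulfur, and it is a stereocentre as drawn. O8 links S4 to the methylene carbon C7. C7 is bonded to C3, and C3 is joined by a triple bond to C2, the alkyne end, which bears one hydrogen.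

What is new in the product? S4 now bears C2, and O8 is a second oxo oxygen: O8-S4 rises to a double bond. C3-C7 rises to a double bond, and C2-C3, a triple bond in the reactant, is a double bond here. The three carbons form an allene, with sulfur and one hydrogen on C2 and two hydrogens on C7.

What joins the reacting atoms at the saddle point? There, C2, C3, C7, O8 and S4 form a ring of five atoms.

Counted from the reactant at its lowest located minimum: electronic energies, gas phase, geometries from B3LYP-D3(BJ)/def2-SVP throughout.

33.1 kcal/mol at B3LYP-D3(BJ)/def2-SVP, 26.9 kcal/mol at B3LYP-D3(BJ)/def2-TZVP: this step's barrier moves by -6.2 kcal/mol between the two.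

The median move among 85 steps of its class computed alike is -6.2 kcal/mol; between -7.2 kcal/mol and -5.6 kcal/mol fall eight of ten moves: this step lies inside that span.

For a next step of this class computed alike, add the class's median to its barrier at B3LYP-D3(BJ)/def2-SVP and allow 1.0 kcal/mol either way for the barrier at B3LYP-D3(BJ)/def2-TZVP: eight of ten or more of the steps counted came within the allowance.

By themselves this step's two barriers differ by 6.2 kcal/mol; adding the median gives 26.9 kcal/mol and leaves 0.0 kcal/mol: within the allowance.

This step is itself among the 85 steps counted.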